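The trifluoromethyl member: `C=C/[CH:1]=[N+:9](/C)[CH2-:4].FC(F)(F)[CH:7]=[CH2:6]>>C=C[C@H:1]1[N:9](C)[CH2:4][C@H:7](C(F)(F)F)[CH2:6]1`

The carbamoyl member: `C=C/[CH:1]=[N+:9](/C)[CH2-:4].NC(=O)[CH:7]=[CH2:6]>>C=C[C@H:1]1[N:9](C)[CH2:4][C@H:7](C(N)=O)[CH2:6]1`

Taken from left to right as drawn, each of the two reactions is a 1,3-dipolar cycloaddition of an azomethine ylide to an alkene.

One swap separates the two: the group on C7 of the alkene is trifluoromethyl in the trifluoromethyl member and carbamoyl in the carbamoyl member. Everything else in the drawings is shared. Left-hand side: two separate molecules. One is the ylide, a chain of C1, N9 and C4 with a positive charge on N9, a negative charge on C4, a double bond between C1 and N9, a vinyl group on C1 and a methyl group on N9. The other is the alkene, with C6 a methylene end doubly bonded to C7. Right-hand side: one molecule without formal charges, a five-membered ring running C1, N9, C4, C7, C6 and back to C1. New on the right are C1-C6 and C4-C7, so two bonds form. C1-N9 drops to a single bond, and C6-C7 drops to a single bond; those two double bonds are gone, and no pair of atoms loses its connection. The swapped group sits directly on C7, an atom whose bonds change, on both sides: an alkene carbon on the left, a ring carbon bonded to C4 and C6 on the right.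

Neither the kind of energy nor the medium changes: each number is an electronic reaction energy in the gas phase; for both members the reaction energy is taken between the separate, relaxed molecules of the two sides, right-hand side less left-hand side; at neither level is a structure relaxed again: reactants and products stand as optimised at B3LYP-D3(BJ)/def2-SVP; which member has the lower, that is the more negative, reaction energy is said only for differences above 1.0 kcal/mol.

For the reaction energy at B3LYP-D3(BJ)/def2-SVP the calculation returns -65.5 kcal/mol for the trifluoromethyl member and -60.5 kcal/mol for the carbamoyl member; the difference comes to 5.0 kcal/mol, and the lower value belongs to the trifluoromethyl member.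

Taken at ωB97M-V/def2-TZVP, the reaction energy is -73.3 kcal/mol in the trifluoromethyl member's case and -69.0 kcal/mol in the carbamoyl member's; the two differ by 4.3 kcal/mol, with the trifluoromethyl member the lower.

The carbamoyl member's reaction energy less the trifluoromethyl member's equals the energy of an exchange on paper, in which the carbamoyl member's reaction runs forwards and the trifluoromethyl member's backwards.

Between B3LYP-D3(BJ)/def2-SVP and ωB97M-V/def2-TZVP the shifts in reaction energy are -7.8 kcal/mol for the trifluoromethyl member, -8.5 kcal/mol for the carbamoyl member; the difference reads +5.0 kcal/mol at B3LYP-D3(BJ)/def2-SVP and +4.3 kcal/mol at ωB97M-V/def2-TZVP and so changes by 0.7 kcal/mol.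

The count for this class covers 603 pairs built from 487 reactions: signs aside, the median is 6.5 kcal/mol for a reaction energy's shift and 0.8 kcal/mol for a difference's change, and 1.4 kcal/mol bounds the change in eight pairs out of ten; for the 488 pairs that can be ranked at B3LYP-D3(BJ)/def2-SVP, the ranking at ωB97M-V/def2-TZVP is the same in 442, reversed in 2 and too close to call in 44; the pairs counted for the class include this pair.

If a pair is a new one of this class, the difference at ωB97M-V/def2-TZVP can be put equal to the one at B3LYP-D3(BJ)/def2-SVP, a rule that is off by 1.4 kcal/mol or less eight times out of ten; in 442 of the 488 ranked pairs the lower member stays the same; single reaction energies are shifted at least twice as much, 6.5 kcal/mol against 0.8 kcal/mol in the median; what is measured is the change of level, not the error of either level.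

Held against that rule, this pair's difference changes by 0.7 kcal/mol, within the rule's 1.4 kcal/mol; at B3LYP-D3(BJ)/def2-SVP as at ωB97M-V/def2-TZVP, the lower reaction energy belongs to the trifluoromethyl member.

How often such an estimate holds was counted on some computed cases of the class; for further cases it may hold less often.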